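The change in `c1cncc([C:6](/[CH:8]=[CH:1]\[CH3:3])=[O:9])c1>>c1cncc(/[C:6](=[CH:8]/[CH:1]=[CH2:3])[OH:9])c1` rests on two bonds: H3-O9 forms and H3-C3 breaks. H3 starts on the methyl carbon C3 and ends on the carbonyl oxygen O9, and these two atoms stand at the opposite ends of the chain C3, C1, C8, C6, O9. The bonds along that chain change as well: C3-C1 rises to a double bond, C1-C8 drops to a single bond, C8-C6 rises to a double bond, and C6-O9 drops to a single bond. The pyridine ring on C6 is drawn alike on both sides. The step drawn here, read from left to right, is a [1,5] sigmatropic shift of hydrogen from a methyl group, cis to the carbonyl group, to the oxygen of an enone or enal, giving a dienol.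

Three questions stand open. How high is the saddle point between these two structures? How does that height shift from one kind of energy to the next? From where is it counted? A height needs a convention, so that comes next. Unless something else is named, an energy here is an electronic energy at ωB97M-V/def2-TZVP on geometries from B3LYP-D3(BJ)/def2-SVP in the gas phase and a barrier is counted from the reactant at its lowest located minimum. Starting from `C/C=C\C(=O)c1cccnc1`, the calculation assigns the step a barrier that comes to 31.0 kcal/mol above the reactant at its lowest located minimum, in electronic energy at ωB97M-V/def2-TZVP//B3LYP-D3(BJ)/def2-SVP in the gas phase.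

This bare electronic energy is the starting kind, and the other kinds build on it one term at a time. Zero-point energy is the vibrational energy that a molecule retains in its lowest quantum state. With this term in the count, the step has a barrier that comes to 28.3 kcal/mol above the reactant at its lowest located minimum, in electronic energy with zero-point energy at ωB97M-V/def2-TZVP//B3LYP-D3(BJ)/def2-SVP in the gas phase. Enthalpy is the next kind, with a barrier that comes to 27.5 kcal/mol above the reactant at its lowest located minimum, in enthalpy at ωB97M-V/def2-TZVP//B3LYP-D3(BJ)/def2-SVP in the gas phase. Free energy comes after it, and the harmonic treatment yields a barrier that comes to 29.7 kcal/mol above the reactant at its lowest located minimum, in free energy (harmonic, 1 atm) at ωB97M-V/def2-TZVP//B3LYP-D3(BJ)/def2-SVP in the gas phase. The treatment of the low modes is the next choice, and the calculation arrives at a barrier that comes to 29.2 kcal/mol above the reactant at its lowest located minimum, in free energy (low modes after Grimme, 1 atm) at ωB97M-V/def2-TZVP//B3LYP-D3(BJ)/def2-SVP in the gas phase. The standard state comes last on this route. For the harmonic treatment it brings a barrier that comes to 29.7 kcal/mol above the reactant at its lowest located minimum, in free energy (harmonic, 1 M) at ωB97M-V/def2-TZVP//B3LYP-D3(BJ)/def2-SVP in the gas phase. For the low modes after Grimme it brings a barrier that comes to 29.2 kcal/mol above the reactant at its lowest located minimum, in free energy (low modes after Grimme, 1 M) at ωB97M-V/def2-TZVP//B3LYP-D3(BJ)/def2-SVP in the gas phase.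

The starting point of the count is a separate matter. A second starting point lies at the end of the path itself, and from there the step has a barrier that comes to 30.4 kcal/mol above the minimum at the reactant end of the path, in electronic energy at ωB97M-V/def2-TZVP//B3LYP-D3(BJ)/def2-SVP in the gas phase.

The path ends at `[CH2:3]=[CH:1]/[CH:8]=[C:6](\[OH:9])c1cccnc1`, with the former H3 on O9 and a hydroxyl group on C6. The path has a 9.6 kcal/mol reaction energy between the minima at the two ends of the path, in electronic energy at B3LYP-D3(BJ)/def2-SVP in the gas phase. The step shows a 9.6 kcal/mol reaction energy between the minima at the two ends of the path, in electronic energy at ωB97M-V/def2-TZVP//B3LYP-D3(BJ)/def2-SVP in the gas phase.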